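`Cc1c(-c2ccc(C(C)(F)F)cc2)ns[c:5]1[NH:4][C:2](=[O:3])[C@H:6]1[C@H](C)[CH2:7]1`

A: The part that moves is the bond C2-N4, here in its molecule: `Cc1c(-c2ccc(C(C)(F)F)cc2)ns[c:5]1[NH:4][C:2](=[O:3])[C@H:6]1[C@H](C)[CH2:7]1`.
B: No bond forms or breaks: this is a rotation around the bond from carbon to nitrogen of an N-aryl amide.
A: On the carbon side sit O3 and C6, a cyclopropane carbon whose ring holds C7 and a carbon bearing a methyl group. On the nitrogen side sit H4 and C5, a carbon of an isothiazole ring.
B: That ring carries a methyl group beside C5 and, further round, a phenyl ring with a difluoroethyl group at its far end. The isothiazole on N4 and the cyclopropane on C2 are the neighbours that can swing along.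
A: Coordinates and energies were taken from OrbMol v2 (a neural network potential). Take the carbonyl plane as our reference, with O3 marking it, and follow C5 and H4 around it.
B: Which of those groups ends up where, then?
A: C5 and H4 trade places: C5 is on the side of O3 at the start, H4 at the end. At the transition state C5 and H4 straddle the carbonyl plane and lean toward O3. The dihedral angle O3-C2-N4-H4 is about 180° at the start, 71° in the transition state and about 5° at the end.
B: Does the nitrogen keep its shape on the way over?
A: At the saddle point the sum of the three bond angles at N4 comes to about 340°; it is 360° at the start and 352° at the end.
B: And do the bonds around the carbonyl carbon stretch or tighten at the top of the path?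
A: At the saddle point C2-N4 stands at 1.46 Å; it is 1.37 Å at the start and 1.39 Å at the end. At the start C2-C6 is 1.49 Å, at the saddle point 1.47 Å, at the end 1.49 Å. C2-O3 moves from 1.22 Å through 1.20 Å at the transition state to 1.21 Å.
B: Does the motion stay on that single bond, or do the neighbours join in?
A: C5-N4 turns as well on the way. The torsion O3-C2-N4-C5 passes from about 0° through -58° at the saddle to about 150°. Also, a turn about C2-C6 comes with the motion. The dihedral angle N4-C2-C6-C7 reads 32° at the transition state, against about 30° at the start and about 170° at the end.
B: How much energy does the whole passage cost?
A: Counting starts at the starting minimum, in gas-phase electronic energy.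
B: The path crosses a saddle point 14.9 kcal/mol above the start.
A: The barrier rests on a single initial conformer.
B: And where does the molecule come to rest after that crossing?
A: The second minimum sits 4.1 kcal/mol above the first. The profile also gives 10.8 kcal/mol for the reverse step.
B: Did anyone look for another way over, with the nitrogen folded to its opposite face?
A: Only one of the two ways over the top was calculated.
B: And what reference stands behind the model that gave us all these values?
A: OrbMol v2 imitates ωB97M-V with def2-TZVPD.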